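`C/[N:6]=[N+:9](\C)[N-:2]C(=O)C(F)(F)F.c1coc([C:4]#[CH:5])n1`

I start with the drawing. `C/[N:6]=[N+:9](\C)[N-:2]C(=O)C(F)(F)F` is a chain of three nitrogens. N6 carries a methyl group, N9 in the middle carries a methyl group and the formal plus charge, and N2 carries the trifluoroacetyl group and the formal minus charge. The alkyne has C4 triply bonded to C5, and C5 bears a hydrogen. Two bonds form: N6-C4 and N2-C5. The reacting atoms make a ring of five atoms at the transition state. In the product as drawn, N6-N9 drops to a single bond and C4-C5 drops to a double bond.

The one change sits on C4, an atom that gains a bond. One member carries an oxazol-2-yl group there, in `[CH:5]#[C:4]c1ncco1`. The other carries a methoxymethyl group, in `[CH:5]#[C:4]COC`. The first is joined to C4 through a ring carbon, the second through a saturated carbon.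

The forecaster reasoned that N6 would act as the nucleophilic end of the chain. It reasoned that the group's effect on the alkyne as an acceptor should count for the most. The forecaster expected the methoxymethyl alkyne to behave like an unactivated one. It thought the oxazol-2-yl ring would conjugate with the triple bond and lower the acceptor orbital. It judged that the conjugation lost at C4 should be outweighed by this activation. The forecaster concluded that the oxazol-2-yl member would have the lower barrier, and it guessed a size for the gap.

Unless something else is named, an energy here is an electronic energy at ωB97M-V/def2-TZVP on geometries from B3LYP-D3(BJ)/def2-SVP in the gas phase, and a barrier is counted from the separated molecules. The blind forecast that the oxazol-2-yl member would have the lower barrier holds: the barrier in electronic energy above the separated molecules at ωB97M-V/def2-TZVP//B3LYP-D3(BJ)/def2-SVP in the gas phase for the oxazol-2-yl member, 9.6 kcal/mol, is lower than that for the methoxymethyl member, 11.1 kcal/mol. In the calculation, the barrier in electronic energy above the separated molecules at ωB97M-V/def2-TZVP//B3LYP-D3(BJ)/def2-SVP in the gas phase of the oxazol-2-yl member lies 1.5 kcal/mol below that of the methoxymethyl member. Now the size of the gap. The blind forecast of 2.0 kcal/mol for the gap by which the oxazol-2-yl member would lie below the other, both barriers taken in electronic energy above the separated molecules at ωB97M-V/def2-TZVP//B3LYP-D3(BJ)/def2-SVP in the gas phase, came out 0.5 kcal/mol too large, which counts as a hit.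

I go to the two transition states, one bond at a time. I take N6-C4 now. It ends on C4, the carbon with the group. N6-C4 at the transition state of the methoxymethyl member, 2.16 Å, is shorter than that bond at the transition state of the oxazol-2-yl member, 2.31 Å. Then N2-C5, at the terminal carbon. N2-C5 at the transition state of the oxazol-2-yl member, 2.00 Å, is shorter than that bond at the transition state of the methoxymethyl member, 2.12 Å.

Bond orders are Wiberg bond orders in the IAO basis, at B3LYP-D3(BJ)/def2-SVP. How far have the forming bonds come? The mean share of their change in bond order that the two forming bonds have made at the transition state of the methoxymethyl member, 31%, and that at the transition state of the oxazol-2-yl member, 31%, are about the same. I look inside the methoxymethyl member. N2-C5 and N6-C4 are about equally far along at the transition state of the methoxymethyl member. How evenly do the two bonds change across the pair? The synchronicity at the transition state of the oxazol-2-yl member, 0.83, is smaller than that at the transition state of the methoxymethyl member, 0.98. Where do the saddle points sit on the path? The transition state is early in both members.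

Where does the step end? The reaction energy in electronic energy between the separate, relaxed molecules of the two sides at ωB97M-V/def2-TZVP//B3LYP-D3(BJ)/def2-SVP in the gas phase for the oxazol-2-yl member, -66.2 kcal/mol, is lower than that for the methoxymethyl member, -64.2 kcal/mol. I make one more comparison of barriers. The barrier in electronic energy above the separated molecules at B3LYP-D3(BJ)/def2-SVP in the gas phase for the oxazol-2-yl member, 3.2 kcal/mol, is lower than that for the methoxymethyl member, 4.3 kcal/mol.

Does the N2-C5 distance at the transition state go along with the barrier here?

In this pair the lower barrier in electronic energy above the separated molecules at ωB97M-V/def2-TZVP//B3LYP-D3(BJ)/def2-SVP in the gas phase goes with the shorter N2-C5 distance at the transition state.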